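Start with the groups on the drawing: `CC(=O)OC[C:2]#[C:7][CH2:9][B:8]1OCCO1.[CH2:4]=[O:3]>>CC(=O)OC[C:2](=[C:7]=[CH2:9])[CH2:4][O:3][B:8]1OCCO1`. The step drawn here, read from left to right, is a propargylboration of an aldehyde, in which the far end of the triple bond takes the carbonyl carbon over a ring of six. On the left, C2 and C7 are the two carbons of the triple bond. C2 carries a methylene group whose oxygen is tied to an acetyl group, which puts an acetate ester one carbon away from C2. C7 carries C9, a methylene carbon with two hydrogens, and C9 is bonded to the boron, B8. The boron-bearing ring has five members: boron, two oxygens and two carbons. B8 has three neighbours, C9 and the two ring oxygens. The other molecule on the left is formaldehyde, where C4 holds two hydrogens and a double bond to O3. The right side is one molecule, with all the atoms of both partners. C2-C4 forms, a new carbon-carbon bond. B8-O3 forms, and C9-B8 breaks. O3-C4 drops to a single bond. C2-C7, a triple bond on the left, drops to a double bond. C7-C9 rises to a double bond. C2, C7 and C9 now make up an allene, with two double bonds on C7 and a methylene end at C9. C2 now bears two methylene groups, the acetate-bearing one and C4. C4 is a methylene carbon between C2 and O3, and O3 links it to B8. B8 now has three oxygen neighbours.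

A reaction energy is the difference between the separate, relaxed molecules of the two sides; both levels are run on one set of geometries, from B3LYP-D3(BJ)/def2-SVP; the energies are electronic, in the gas phase. This step's reaction energy reads -48.5 kcal/mol at B3LYP/def2-SVP and -55.9 kcal/mol at B3LYP-D3(BJ)/def2-SVP; that is a shift of -7.4 kcal/mol. In this class, with 48 steps counted, the shift has a median of -5.8 kcal/mol, eight of ten from -7.3 kcal/mol to -4.4 kcal/mol; among those counted, this step lies under that span. For a further step in this class, take 5.8 kcal/mol off its reaction energy at B3LYP/def2-SVP to estimate the one at B3LYP-D3(BJ)/def2-SVP; 1.5 kcal/mol is the margin (how far that span reaches from its median); that margin is on the change of level alone. This step by the rule: -48.5 kcal/mol less 5.8 kcal/mol comes to -54.3 kcal/mol; at B3LYP-D3(BJ)/def2-SVP the calculation gives -55.9 kcal/mol, a gap of 1.6 kcal/mol, outside the margin; the rule aside, 7.4 kcal/mol separates the value at B3LYP/def2-SVP from the value at B3LYP-D3(BJ)/def2-SVP.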